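The question: in the step `C[C@:2]1([CH:5]=O)[CH:7]=[CH:6][CH:9]=[C:1]1c1ccc(Cl)cc1>>C[C:2]1=[CH:7][CH:6]=[CH:9][C@@:1]1(c1ccc(Cl)cc1)[CH:5]=O`, which bonds change between which atoms, what does a second calculation on the same geometries give for its barrier, and what does that say for a next step of its kind?

The bond C5-C1 has to be made and the bond C5-C2 has to be broken. The step drawn here, read from left to right, is a [1,5]-sigmatropic shift of an acyl group around a cyclopentadiene ring.

The reactant `C[C@:2]1([CH:5]=O)[CH:7]=[CH:6][CH:9]=[C:1]1c1ccc(Cl)cc1` has a five-membered carbocycle, running C2, C7, C6, C9, C1 and back to C2. C2 is its one saturated ring carbon and the stereocentre of the molecule as drawn. It is quaternary: beyond its ring neighbours C7 and C1, it bears a methyl group and the formyl group, whose carbon is C5. The two ring double bonds are C6-C7 and C1-C9, and C6, C7 and C9 each carry one hydrogen. C1 is an alkene carbon with no hydrogen and bears the para-chlorophenyl group. C1 and C2 are directly bonded, so the formyl group has to pass to the neighbouring ring carbon. C5 keeps its hydrogen and its doubly bonded oxygen; only its partner in the ring changes.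

Around the ring, C2-C7 rises to a double bond and C9-C6 rises to a double bond, whereas C1-C9 drops to a single bond and C6-C7 drops to a single bond. In the product `C[C:2]1=[CH:7][CH:6]=[CH:9][C@:1]1([CH:5]=O)c1ccc(Cl)cc1`, C1 is the saturated ring carbon and the stereocentre, bearing the para-chlorophenyl group and the formyl group side by side. C2 is now an alkene carbon that retains the methyl group as its only substituent.

Counted from the reactant at its lowest located minimum: electronic energies, gas phase, geometries from B3LYP-D3(BJ)/def2-SVP throughout. At M06-2X/def2-TZVP this step's barrier is 15.8 kcal/mol, at ωB97M-V/def2-TZVP 17.0 kcal/mol: a move by +1.2 kcal/mol. Eight of ten of the 136 steps of its class computed alike show a move between +1.2 kcal/mol and +1.9 kcal/mol, with a median of +1.6 kcal/mol: this step lies at the lower edge of that span. Add the class's median to a barrier at M06-2X/def2-TZVP: in eight of ten or more of these steps the sum lay within 0.4 kcal/mol of the barrier at ωB97M-V/def2-TZVP; on a next step of the class allow for as much. On this step itself 15.8 kcal/mol with the median added gives 17.4 kcal/mol, 0.4 kcal/mol from the 17.0 kcal/mol at ωB97M-V/def2-TZVP: within that allowance; without the median added the miss is 1.2 kcal/mol; this step is itself among the 136 steps counted.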